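The question: what stands on the two sides of `FC(F)[CH2:3][C:4][Cl:2]>>FC(F)/[CH:3]=[CH:4]/[Cl:2]`, and which bonds differ between them? C3 carries a difluoromethyl group, whose carbon bears two fluorine atoms, and two hydrogens, one of them called H3 here; its neighbour C4 carries Cl2 and no hydrogen. As drawn, from left to right, this step is a 1,2-shift of hydrogen in a singlet carbene. The left side is a chlorocarbene, and C4 is its carbene carbon, bonded to C3 and Cl2 alone. The right side is a chloroalkene. H3-C4 is new on the product side and H3-C3 is gone: H3 passes from C3 to C4, and one hydrogen remains on C3. C3-C4 rises to a double bond. The product is drawn with the difluoromethyl group and Cl2 trans across that double bond. One set of geometries, optimised at B3LYP-D3(BJ)/def2-SVP, serves both levels; the energies are electronic, in the gas phase; a reaction energy is the difference between the reactant and the product, each at its lowest located minimum. The reaction energy of this step is -59.6 kcal/mol at B3LYP-D3(BJ)/def2-SVP, -56.3 kcal/mol at ωB97M-V/def2-TZVP; that is a shift of +3.3 kcal/mol. Over 117 counted steps of this class, the median shift is +3.7 kcal/mol and eight of ten fall between +2.6 kcal/mol and +5.4 kcal/mol; this step, one of those counted, lies inside that span. For a further step of this class, the class's rule gives that step's reaction energy at ωB97M-V/def2-TZVP as the one at B3LYP-D3(BJ)/def2-SVP plus 3.7 kcal/mol, give or take 1.7 kcal/mol, that span's farthest reach from its median; that margin is on the change of level alone. Applied to this step, the rule turns -59.6 kcal/mol into -55.9 kcal/mol (plus 3.7 kcal/mol), where ωB97M-V/def2-TZVP gives -56.3 kcal/mol; the difference, 0.4 kcal/mol, is inside the margin.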